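What happens in this step, and how high is its barrier: `C=C[C:8]#[N+:3][O-:7].C[CH:5]=[S:6]>>C=C[C:8]1=[N:3][O:7][C@@H:5](C)[S:6]1`?

Begin with the frontier orbitals, and with who is who: partner A is `C=C[C:8]#[N+:3][O-:7]`, which bears N3, O7 and C8, and partner B is `C[CH:5]=[S:6]`, which bears C5 and S6. Which partner gives electrons? Partner A has the HOMO of partner A at -6.8 eV at B3LYP-D3(BJ)/def2-SVP and the LUMO of partner A at -1.6 eV at B3LYP-D3(BJ)/def2-SVP. Partner B has the HOMO of partner B at -6.0 eV at B3LYP-D3(BJ)/def2-SVP and the LUMO of partner B at -2.1 eV at B3LYP-D3(BJ)/def2-SVP. Crossing over between the two, the calculation finds a gap of 4.4 eV from the HOMO of partner B to the LUMO of partner A at B3LYP-D3(BJ)/def2-SVP and a gap of 4.6 eV from the HOMO of partner A to the LUMO of partner B at B3LYP-D3(BJ)/def2-SVP.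

As drawn, from left to right, this step is a 1,3-dipolar cycloaddition of a nitrile oxide to a thiocarbonyl group.

Now read the drawing. C8 carries the vinyl group and is triple-bonded to N3, which bears O7. C5 carries a methyl group and is double-bonded to S6. Two bonds form, C8-S6 and O7-C5, and a ring of five atoms closes. C8-N3 becomes a double bond, and S6-C5 drops to a single bond.

How long are the two new bonds at the saddle point, and how far has each come? The optimised structure has C8-S6 at 2.48 Å and O7-C5 at 2.30 Å at the transition state. The ring closes with a C8-S6 distance of 1.78 Å at the product end of the path and an O7-C5 distance of 1.43 Å. For the next questions, the bond orders are of Wiberg's kind, in the IAO basis and the charges are IAO charges, at B3LYP-D3(BJ)/def2-SVP. The bond order of C8-S6 at the transition state, 0.26, and that of O7-C5, 0.22, are about the same. C8-S6 has covered 25% of the way to its product bond order at the transition state, and O7-C5 has covered 23% of the way to its product bond order. The two bonds also carry a synchronicity of 0.96 at the transition state.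

Which way has charge moved by then? Partner A has given up 0.03 e of charge at the transition state, and partner B has taken up 0.03 e of charge at the transition state.

What is the shape of the path, and where on it does this point lie? The path runs in one stage, and this is an early transition state.

Now the energies: barriers are counted from the complex of the two partners; unless something else is named they are given in electronic energy, in the gas phase, at ωB97M-V/def2-TZVP//B3LYP-D3(BJ)/def2-SVP. What does it cost to bend each partner into shape? The electronic distortion energy of partner A at B3LYP-D3(BJ)/def2-SVP in the gas phase, 12.3 kcal/mol, is larger than that of partner B, 2.1 kcal/mol. Against that cost stands an electronic interaction energy of -15.6 kcal/mol between the two distorted partners at the transition state at B3LYP-D3(BJ)/def2-SVP in the gas phase.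

How high is the climb? In the calculation it is a barrier in electronic energy above the complex of the two partners at ωB97M-V/def2-TZVP//B3LYP-D3(BJ)/def2-SVP in the gas phase that comes to 8.1 kcal/mol.

Where does the step end? The path closes with a reaction energy in electronic energy between the minima at the two ends of the path at ωB97M-V/def2-TZVP//B3LYP-D3(BJ)/def2-SVP in the gas phase that comes to -44.2 kcal/mol.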